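`O=[c:7]1[o:2][n:3][c:4]([CH2:8]c2ccccc2F)[o:1]1>>O=[C:7]=[O:2].Fc1ccccc1[CH2:8][N:3]=[C:4]=[O:1]`

`CCC(=O)[CH2:8][c:4]1[n:3][o:2][c:7](=O)[o:1]1>>CCC(=O)[CH2:8][N:3]=[C:4]=[O:1].O=[C:7]=[O:2]`

As drawn, from left to right, either reaction is a loss of carbon dioxide from a dioxazolone to an isocyanate (the Lossen type).

The two reactants differ in one group, the one on C8: the 2-fluorophenyl member has a benzene ring there, with fluorine on the ring carbon beside the point of attachment, and the propanoyl member has a ketone carbonyl carrying an ethyl chain. The rest of the drawing is shared. Each reactant holds a five-membered ring of two oxygens, one nitrogen and two carbons, with a carbonyl oxygen outside the ring. Going round it, C7 bears that carbonyl oxygen and is joined to O2 and O1, O2 is joined to N3, N3 is double-bonded to C4, and C4 is joined back to O1. C4 also carries the methylene carbon C8. In both reactions one bond forms and three break: C8-N3 forms, while C8-C4, N3-O2 and C7-O1 break. C4-O1 rises to a double bond, and O2-C7 rises to a double bond. C8 changes partner from C4 to N3, and the varied group sits directly on C8. The products are carbon dioxide, built from C7, O2 and the carbonyl oxygen, and an isocyanate, the chain N3, C4, O1 with C8 on N3, still bearing the varied group.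

The barriers are told in electronic energy, all of them at B3LYP-D3(BJ)/def2-SVP; the energies in both media rest on the geometries optimised in the gas phase; either member's barrier starts from the reactant at its lowest located minimum; no lower barrier is named where the two lie within 1.0 kcal/mol.

In the gas phase the calculation gives 38.0 kcal/mol for the 2-fluorophenyl member and 37.8 kcal/mol for the propanoyl member: 0.2 kcal/mol apart, and so too close to call.

In a conductor-like polarizable continuum model of acetonitrile the barrier is 38.5 kcal/mol for the 2-fluorophenyl member and 40.4 kcal/mol for the propanoyl member; the gap is 1.9 kcal/mol, and the lower barrier is the 2-fluorophenyl member's.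

Going from the gas phase to the conductor-like model of acetonitrile, the barrier of the 2-fluorophenyl member moves by +0.5 kcal/mol, that of the propanoyl member by +2.6 kcal/mol; with its sign, as the propanoyl member's barrier less the 2-fluorophenyl member's, the gap reads -0.2 kcal/mol and then +1.9 kcal/mol: a move of 2.1 kcal/mol.

Taking the counted pairs of the class together, 269 pairs of 190 reactions, the sizes of the moves have these medians: 0.7 kcal/mol for a barrier, 0.4 kcal/mol for a gap; for eight of ten gaps the move is 0.9 kcal/mol or less; of the 63 pairs whose gap is called in the gas phase, the order is kept in the conductor-like model of acetonitrile by 51, turned round by none and too close to call for 12; this pair is among those counted.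

Turning to a further pair of the class, what the gap is in the gas phase serves as the estimate in the conductor-like model of acetonitrile, and 0.9 kcal/mol is what eight of ten keep within; the barriers themselves move somewhat further: 0.7 kcal/mol in the median against 0.4 kcal/mol, less than twice as far; the 0.9 kcal/mol comes from the spread of the gaps' moves and holds nothing of the error of the continuum model.

This pair's own move of the gap, 2.1 kcal/mol, lies beyond the 0.9 kcal/mol of eight in ten; in the gas phase the two are too close to call; in the conductor-like model of acetonitrile the 2-fluorophenyl member has the lower barrier.

How often such an estimate holds was counted on some computed cases of the class; for further cases it may hold less often.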